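The ring in which the bonds change at the saddle point has six atoms, and they come from this reaction: `C=C[C:4]([CH:5]=[CH2:7])=[O:1].C/[CH:9]=[CH:2]/C>>C=C[C:4]1=[CH:5][CH2:7][C@H:9](C)[C@@H:2](C)[O:1]1`. As drawn, from left to right, this step is a hetero-Diels-Alder reaction of a heterodiene with an alkene. Going round the ring, the atoms are O1, C4, C5, C7, C9 and C2. On the left, O1 is double-bonded to C4, and C4 carries two vinyl groups. Only the one made of C5 and C7 takes part; the other stays as it is and ends up as a substituent on the new ring. The alkene brings C9 and C2, each with a methyl group. Two bonds form, C7-C9 and O1-C2. C4-O1 drops to a single bond, C5-C4 rises to a double bond, and C7-C5 and C9-C2 each drop to a single bond. The product is a six-membered ring holding one oxygen.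

A chemist who picks up a barrier for this step needs to know which level it came from. The saddle point and the minima on both sides were optimised at B3LYP-D3(BJ)/def2-SVP in the gas phase, and every other level here is a single point on those geometries. What barrier does each level give for this one saddle point? What reaction energy? And how far does each barrier lie from the one at the level of the optimisation?

The setting, unless another is named: electronic energy, B3LYP-D3(BJ)/def2-SVP, the gas phase, with a barrier measured from the separated molecules. The starting figure for the step is a barrier of 16.1 kcal/mol above the separated molecules, in electronic energy at B3LYP-D3(BJ)/def2-SVP in the gas phase. Keeping the functional's name and changing the basis set, the calculation on those same geometries gives a barrier of 19.4 kcal/mol above the separated molecules, in electronic energy at B3LYP-D3(BJ)/def2-TZVP//B3LYP-D3(BJ)/def2-SVP in the gas phase. A second functional, with a basis set of another family, gives a barrier of 21.7 kcal/mol above the separated molecules, in electronic energy at ωB97X-D/6-311+G(d,p)//B3LYP-D3(BJ)/def2-SVP in the gas phase. That second functional with the basis set used a moment ago gives a barrier of 23.0 kcal/mol above the separated molecules, in electronic energy at ωB97X-D/def2-TZVP//B3LYP-D3(BJ)/def2-SVP in the gas phase.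

Now the two ends of the step, the starting molecules and the ring product. The optimisation level returns a reaction energy that comes to -34.1 kcal/mol between the separate, relaxed molecules of the two sides, in electronic energy at B3LYP-D3(BJ)/def2-SVP in the gas phase. Its single-point partner returns a reaction energy that comes to -27.6 kcal/mol between the separate, relaxed molecules of the two sides, in electronic energy at B3LYP-D3(BJ)/def2-TZVP//B3LYP-D3(BJ)/def2-SVP in the gas phase. Turning to the second functional, the calculation has a reaction energy that comes to -33.4 kcal/mol between the separate, relaxed molecules of the two sides, in electronic energy at ωB97X-D/6-311+G(d,p)//B3LYP-D3(BJ)/def2-SVP in the gas phase. The remaining level has a reaction energy that comes to -33.1 kcal/mol between the separate, relaxed molecules of the two sides, in electronic energy at ωB97X-D/def2-TZVP//B3LYP-D3(BJ)/def2-SVP in the gas phase.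

Back to the barrier, with each single point set against the level of the optimisation, in the same order as before. Taking the change of basis set alone, from B3LYP-D3(BJ)/def2-SVP to B3LYP-D3(BJ)/def2-TZVP//B3LYP-D3(BJ)/def2-SVP the barrier, counted from the separated molecules, rises by 3.3 kcal/mol; both barriers are in electronic energy in the gas phase. Changing to the second functional, from B3LYP-D3(BJ)/def2-SVP to ωB97X-D/6-311+G(d,p)//B3LYP-D3(BJ)/def2-SVP the barrier, counted from the separated molecules, rises by 5.6 kcal/mol; both barriers are in electronic energy in the gas phase. For the remaining level, from B3LYP-D3(BJ)/def2-SVP to ωB97X-D/def2-TZVP//B3LYP-D3(BJ)/def2-SVP the barrier, counted from the separated molecules, rises by 6.9 kcal/mol; both barriers are in electronic energy in the gas phase.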